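Where on its path does the saddle point of the step `c1cc([C@:4]23[CH:5]=[CH:8][C@H:2]([CH:9]=[CH:10]2)[CH2:6][CH2:1]3)ccn1>>c1cc(-[c:4]2[cH:5][cH:8][cH:2][cH:9][cH:10]2)ccn1.[CH2:6]=[CH2:1]` lie, and does this step go with others of its class?

Let us begin with what the drawing shows at the reacting atoms. The two bridgehead carbons are C4 and C2, and they carry different things. C4 carries a pyridine ring, attached through the ring carbon opposite the nitrogen, whereas C2 carries one hydrogen. Each bridgehead also has three carbon neighbours inside the bicycle. From C4 the lines run to C5, C10 and C1, and from C2 they run to C8, C9 and C6. Three bridges link the two bridgeheads: C5 and C8 are joined by a double bond, C10 and C9 are joined by a double bond, and C1 and C6 are joined by a single bond. C1 and C6 are methylene carbons, each with two hydrogens and no other group. C5, C8, C9 and C10 each bear one hydrogen. The pyridine ring therefore stands directly on C4, one bond away from C1, C5 and C10, and C2 has only hydrogen as its substituent.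

The step drawn here, read from left to right, is a retro-Diels-Alder loss of an alkene from a bicyclooctadiene to an arene.

Now let us go through the bonds. Two bonds break, C4-C1 and C2-C6, and each of them joins a bridgehead to a methylene carbon. The drawing shows no new bond between atoms that were apart in the reactant. With C4-C1 and C2-C6 gone, the saturated bridge leaves as a molecule of its own: C6-C1 rises to a double bond, and that fragment is ethene, with the hydrogens of C1 and C6 still on it. What stays behind is the ring C4, C5, C8, C2, C9, C10. In the reactant this ring holds the double bonds C5-C8 and C9-C10. In the product it is a benzene ring, with all its bonds drawn alike. C4-C5, C4-C10, C8-C2 and C2-C9 gain double-bond character, and C5-C8 and C9-C10 end as ring bonds of the arene. C2 keeps its hydrogen. C4 keeps the pyridine ring, which is bonded to it on both sides of the arrow, so the product is a phenylpyridine.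

Counted from the minimum at the reactant end of the path, the energies are electronic, at B3LYP-D3(BJ)/def2-SVP in the gas phase; how far a bond has come is measured by the share made of its change in Wiberg bond order from end to end of the path.
25.6 kcal/mol is the barrier, -12.0 kcal/mol the reaction energy.
The saddle point has C4-C1 at 2.16 Å (bond order 0.44) and C2-C6 at 2.02 Å (bond order 0.52).
On the mean the two breaking bonds have come 49% of their way at the saddle point; the 114 steps of its class computed alike show a median of 51%, eight of ten between 49% and 52%: this step lies at the lower edge of that span, within a point of its end.
These steps split at their median reaction energy, -5.2 kcal/mol: the more downhill half has its saddle points at a median of 50%, the other half at 52%: in this class the bonds have come less far at the saddle points of the more downhill steps; this step is of the more downhill half.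
Taken class by class, 154 classes computed alike: the classes' saddle points lie at a median of 26% in the third with the most downhill median reaction energies (-108.0 kcal/mol to -35.0 kcal/mol), 39% in the middle third, 51% in the third at the uphill end (-10.0 kcal/mol to +38.3 kcal/mol); this step's class, at -5.2 kcal/mol, belongs to the last third; for related steps textbooks know this direction, the more downhill the earlier the saddle point, as the Hammond postulate.
On a next step of this step's class allow for 2 points to either side of the class's median: eight of ten or more of its steps lie within that; less far the more downhill that next step is. With the geometries unchanged, a better level, ωB97M-V/def2-TZVP, gives this step a barrier of 33.0 kcal/mol and a reaction energy of -6.0 kcal/mol. At ωB97M-V/def2-TZVP the median reaction energy for this step's class would be about 0 kcal/mol in place of -5.2 kcal/mol.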